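`C[N+:3](=[CH2:7])[N-:1]C(=O)C(F)(F)F.CO/[CH:5]=[CH:8]/C>>CO[C@H:5]1[N:1](C(=O)C(F)(F)F)[N:3](C)[CH2:7][C@@H:8]1C`

`C[N+:3](=[CH2:7])[N-:1]C(=O)C(F)(F)F.C/[CH:8]=[CH:5]/C>>C[N:3]1[CH2:7][C@H:8](C)[C@@H:5](C)[N:1]1C(=O)C(F)(F)F`

The two reactions shown share their class: either one, taken from left to right as drawn, is a 1,3-dipolar cycloaddition of an azomethine imine to an alkene.

What the two reactions share is one molecule on the left-hand side, the azomethine imine `C[N+:3](=[CH2:7])[N-:1]C(=O)C(F)(F)F`. In it, the methylene end C7 is doubly bonded to N3, which carries a methyl group and the positive formal charge, while N1 carries the negative formal charge and a trifluoroacetyl group. Its partner on the left-hand side is an open-chain alkene with the double bond C8-C5 and a methyl group on C8: `C/C=C/OC` in the methoxy member and `C/C=C/C` in the methyl member.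

The right-hand side of each reaction is a single molecule built on a saturated five-membered ring with two adjacent nitrogen atoms. For both members, C7-C8 is a new bond and N1-C5 is a new bond, and the ring runs through N1, N3, C7, C8 and C5. C7-N3 drops to a single bond, and C8-C5 drops to a single bond. The formal charges on N1 and N3 are gone from the right-hand side.

The one group that is changed stands on C5: a methoxy group, attached through its oxygen, in the methoxy member, and a methyl group in the methyl member. C5 is itself an atom whose bonds change. The group sits on it on each side: at one end of the double bond on the left, and on the ring carbon bonded to N1 and C8 on the right.

Only the kind of energy changes; level and medium stay B3LYP-D3(BJ)/def2-SVP and the gas phase; structures are not part of the comparison: reactants and products are those of B3LYP-D3(BJ)/def2-SVP, and so are the harmonic frequencies; either member's reaction energy is a difference between the separate, relaxed molecules of the two sides: right-hand side less left-hand side; two reaction energies within 1.0 kcal/mol of each other are too close to call; otherwise the more negative one is named as the lower; a molecule's zero-point-corrected energy takes in, beside the electronic energy, the energy that its harmonic vibrations keep at absolute zero.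

In electronic energy the reaction energy of the methoxy member is -47.1 kcal/mol and that of the methyl member -46.3 kcal/mol: too close to call, the difference being 0.8 kcal/mol.

In the zero-point-corrected energy the methoxy member shows a reaction energy of -42.9 kcal/mol, the methyl member one of -41.4 kcal/mol; the methoxy member's reaction energy is the lower of the two, by 1.5 kcal/mol.

The difference, the methyl member's reaction energy less the methoxy member's, is what a formal exchange would cost or give: the methyl member's reaction forwards together with the methoxy member's backwards.

The methoxy member's reaction energy shifts by +4.2 kcal/mol between electronic energy and the zero-point-corrected energy; the methyl member's shifts by +4.9 kcal/mol; the difference reads +0.8 kcal/mol in electronic energy and +1.5 kcal/mol in the zero-point-corrected energy and so changes by 0.7 kcal/mol.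

The count for this class covers 113 pairs built from 146 reactions: signs aside, the median is 4.8 kcal/mol for a reaction energy's shift and 0.3 kcal/mol for a difference's change, and 0.5 kcal/mol bounds the change in eight pairs out of ten; a lower member can be named in electronic energy in 82 pairs: in the zero-point-corrected energy the same member is lower in 77, the other in none, and the call is too close in 5; this pair is one of the pairs counted for the class.

If a pair is a new one of this class, the difference in electronic energy serves as the estimate in the zero-point-corrected energy, to within 0.5 kcal/mol eight times out of ten; in 77 of the 82 ranked pairs the lower member stays the same; single reaction energies are shifted at least twice as much, 4.8 kcal/mol against 0.3 kcal/mol in the median; whether the harmonic treatment is right in itself, these counts do not say.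

Held against that rule, this pair's difference changes by 0.7 kcal/mol, outside the rule's 0.5 kcal/mol; no ranking can be given in electronic energy; in the zero-point-corrected energy the methoxy member is the lower.

How often such an estimate holds was counted on some computed cases of the class; for further cases it may hold less often.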